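In `C[C:4](C)([CH2:9][OH:6])[N:8]=O` the quaternary carbon C4 carries two methyl groups, the nitroso group through N8, and the methylene carbon C9. C9 in turn bears the hydroxyl oxygen O6. The two groups that leave therefore sit on neighbouring carbons. The labelled reaction is `C[C:4](C)([N:8]=O)[CH2:9][OH:6]>>C[C:4](C)=[CH2:9].O=[N:8][OH:6]`, and the products are the alkene `[CH2:9]=[C:4](C)C` and `O=[N:8][OH:6]`. Reading the drawn structures, one bond forms and two bonds break. O6-N8 forms. C4-N8 breaks and C9-O6 breaks. C4-C9 rises to a double bond. The reacting atoms C4, C9, O6 and N8 make up a ring of four atoms at the transition state.

From the structures alone a forecaster expected a costly elimination. The forecaster reasoned that a ring of only four atoms would give poor overlap for the new bond, so the barrier should be large despite a weak tertiary bond from carbon to nitrogen. The forecaster thought that the two methyl groups on C4 would let this bond loosen readily. It reasoned that the partly freed nitrogen would then accept a lone pair of the hydroxyl oxygen. The oxygen was expected to attach itself to nitrogen and only afterwards to release the primary carbon. The forecaster pictured a path through one transition state that would nevertheless run in two stages. The opening stage should belong to the bond from carbon to nitrogen and the new contact between nitrogen and oxygen. The closing stage should belong to the cleavage at C9 and the making of the alkene. The forecaster argued that the strong bond from carbon to oxygen would go at the end and that the products would not gain much energy, so the transition state should be late.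

Two conventions are needed for following the path. Throughout, by bond order is meant the Wiberg bond order in the IAO basis. In what comes next, energies are given in electronic energy at B3LYP-D3(BJ)/def2-SVP in the gas phase, unless something else is named, and a barrier is counted from the minimum at the reactant end of the path.

The walk starts on the reactant side, where the thing to look at is the gap between O6 and N8 beside the two bonds that are to be given up. In the calculation, at 26% of the stretch of the path in which the bonds change the electronic energy at B3LYP-D3(BJ)/def2-SVP in the gas phase is 32.3 kcal/mol above the minimum at the reactant end of the path, with O6-N8 at 2.10 Å (bond order 0.18), C4-N8 at 1.93 Å (0.67), C9-O6 at 1.58 Å (0.88).

The next question is where the top of the profile lies among these changes. Here the transition state lies at 56% of the stretch of the path in which the bonds change. For the top itself the path shows a barrier of 57.4 kcal/mol in electronic energy above the minimum at the reactant end of the path at B3LYP-D3(BJ)/def2-SVP in the gas phase. A single-point evaluation on the same geometries gives a barrier of 68.6 kcal/mol in electronic energy above the minimum at the reactant end of the path at ωB97M-V/def2-TZVP//B3LYP-D3(BJ)/def2-SVP in the gas phase. On the height, the blind forecast of 58.0 kcal/mol for the barrier in electronic energy above the minimum at the reactant end of the path at B3LYP-D3(BJ)/def2-SVP in the gas phase lies 0.6 kcal/mol over the calculated value and counts as a hit. As to the location of the saddle point, the blind forecast that the transition state would be late does not hold: judged by how far the bond changes have come, the transition state is central.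

Beyond the top, what there is to look at is the contact of the nitrous acid fragment with the two carbons. The computed path has it that at 76% of the stretch of the path in which the bonds change the electronic energy at B3LYP-D3(BJ)/def2-SVP in the gas phase is 47.5 kcal/mol above the minimum at the reactant end of the path, with O6-N8 at 1.72 Å (bond order 0.73), C4-N8 at 2.32 Å (0.12), C9-O6 at 2.30 Å (0.05).

How are the three changes spread along the stretch? The midpoints are available for each bond: C4-N8 reaches half of its change at 46% of the stretch of the path in which the bonds change, C9-O6 reaches half of its change at 49% of that stretch, and O6-N8 reaches half of its change at 61% of that stretch. Regarding the sequence, the blind forecast that O6-N8 would change before C9-O6 along the path has the numbers leaning against it: the midpoints put C9-O6 ahead, though the lead is not large enough on every measure for a firm call. The forecast that the path would run in two stages does not hold: the path has a single stage.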